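Groups on the reacting atoms, read from the drawing `C[n:4]1[n:1][n:5][c:9](-c2ccccc2-c2ccncc2)[n:6]1>>C[N-:4][N+:6]#[C:9]c1ccccc1-c1ccncc1.[N:1]#[N:5]`: a methyl group sits on N4 and a substituted benzene ring on C9. The step drawn here, read from left to right, is a loss of dinitrogen from a 2-substituted tetrazole to a nitrile imine.

The reactant is a tetrazole, a ring of five atoms running N4, N1, N5, C9, N6 and back to N4, with C9 its one carbon. N1, N5 and N6 carry no substituent. The benzene ring on C9 holds a pyridine ring on the carbon next to its point of attachment, joined through the pyridine carbon opposite the pyridine nitrogen. That nitrogen lies outside the tetrazole and carries no label. Two bonds of the tetrazole break: C9-N5 and N4-N1. These two cuts take the neighbouring pair N1 and N5 out of the ring as one molecule, dinitrogen, drawn with a triple bond between N1 and N5. The other product is an open chain of three labelled atoms, N4, N6 and C9, with the methyl group at one end and the benzene ring at the other. In this chain N4 carries a formal negative charge and N6 a formal positive charge. C9 and N6 are drawn with a triple bond between them. The reactant carries no formal charge, and the two charges of the chain cancel.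

The zero of every barrier is the reactant at its lowest located minimum; nothing was optimised in a solvent model: the gas-phase geometries are kept, and the energy in such a model is computed on them as they are; one level serves throughout, B3LYP-D3(BJ)/def2-SVP, and the energies are electronic. This step has a barrier of 45.5 kcal/mol in a conductor-like polarizable continuum model of acetonitrile and one of 46.3 kcal/mol in the SMD (solvation model based on density) continuum model of acetonitrile, a shift of +0.8 kcal/mol with the change of model. With 274 steps of this class counted, the same change of model shifts the barrier by +1.1 kcal/mol in the median, and by +0.7 kcal/mol to +1.3 kcal/mol in eight of ten; this step belongs to those counted and lies within that span. Should a further step of the class come up, the class's rule gives that step's barrier in the SMD model of acetonitrile as the one in the conductor-like model of acetonitrile plus 1.1 kcal/mol, in most cases within 0.4 kcal/mol, the span's greatest distance from the median; the margin tells how well the one model's barrier can stand in for the other's, nothing on either model's accuracy. This step's barrier by the rule is 45.5 kcal/mol plus 1.1 kcal/mol, which is 46.6 kcal/mol; the barrier computed in the SMD model of acetonitrile is 46.3 kcal/mol, so that 0.3 kcal/mol lies between the two, inside the margin; without the 1.1 kcal/mol of the rule the gap is 0.8 kcal/mol.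

How often such an estimate holds was counted on some computed cases of the class; for further cases it may hold less often.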